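A: Two bonds have to break in `C[C@@H:8]1[C:1](=[O:5])[CH2:6][CH:9]=[C:2]1c1ccccc1F>>C/[CH:8]=[C:2](/c1ccccc1F)[CH:9]=[CH2:6].[C-:1]#[O+:5]`: C8-C1 and C6-C1. Both are bonds to C1, the carbonyl carbon of a five-membered ring, and no new bond between separate atoms is drawn.

B: What becomes of the atoms that stay behind?

A: C8-C2 rises to a double bond, C9-C6 rises to a double bond, and C2-C9 drops to a single bond. C1 departs with O5, and C1-O5 ends as the triple bond of `[C-]#[O+]`. What stays is the open chain `[CH2:6]=[CH:9]/[C:2](=[CH:8]\C)c1ccccc1F`, with the methyl group on C8 and the fluorophenyl ring on C2. As drawn, from left to right, this step is a cheletropic loss of carbon monoxide from a cyclic ketone to a diene.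

B: On what structures do the energies stand?

A: The saddle point and the minima on both sides were optimised at B3LYP-D3(BJ)/def2-SVP. Every other level is a single point on those geometries.

B: Then two questions are open. How high is the saddle point, and how far does that number differ from level to level?

A: Barriers are counted from the reactant at its lowest located minimum; unless something else is named they are given in electronic energy, in the gas phase, at B3LYP-D3(BJ)/def2-SVP. The calculation gives a 57.3 kcal/mol barrier in electronic energy above the reactant at its lowest located minimum at B3LYP-D3(BJ)/def2-SVP in the gas phase.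

B: And the two sides of the step?

A: Between them stands a 32.5 kcal/mol reaction energy in electronic energy between the separate, relaxed molecules of the two sides at B3LYP-D3(BJ)/def2-SVP in the gas phase.

B: Now one functional after another, on the same basis set. What comes out at B3LYP/def2-SVP?

A: The saddle point there carries a 58.2 kcal/mol barrier in electronic energy above the reactant at its lowest located minimum at B3LYP/def2-SVP//B3LYP-D3(BJ)/def2-SVP in the gas phase. For the two sides, the single points yield a 28.6 kcal/mol reaction energy in electronic energy between the separate, relaxed molecules of the two sides at B3LYP/def2-SVP//B3LYP-D3(BJ)/def2-SVP in the gas phase. Against the geometry's own level, in electronic energy in the gas phase, the change from B3LYP-D3(BJ)/def2-SVP to B3LYP/def2-SVP//B3LYP-D3(BJ)/def2-SVP moves the barrier, counted from the reactant at its lowest located minimum, by 0.9 kcal/mol, which counts as about the same.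

B: Same basis set again, with ωB97X-D/def2-SVP?

A: Here the saddle point carries a 66.1 kcal/mol barrier in electronic energy above the reactant at its lowest located minimum at ωB97X-D/def2-SVP//B3LYP-D3(BJ)/def2-SVP in the gas phase. The two sides are separated by a 36.6 kcal/mol reaction energy in electronic energy between the separate, relaxed molecules of the two sides at ωB97X-D/def2-SVP//B3LYP-D3(BJ)/def2-SVP in the gas phase. As for the shift, in electronic energy in the gas phase, the change from B3LYP-D3(BJ)/def2-SVP to ωB97X-D/def2-SVP//B3LYP-D3(BJ)/def2-SVP raises the barrier, counted from the reactant at its lowest located minimum, by 8.7 kcal/mol.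

B: That leaves the two levels with the other basis set. What comes out at M06-2X/def2-TZVP?

A: Its single points yield a 57.5 kcal/mol barrier in electronic energy above the reactant at its lowest located minimum at M06-2X/def2-TZVP//B3LYP-D3(BJ)/def2-SVP in the gas phase. The two sides stand at a 26.0 kcal/mol reaction energy in electronic energy between the separate, relaxed molecules of the two sides at M06-2X/def2-TZVP//B3LYP-D3(BJ)/def2-SVP in the gas phase. Set beside the geometry's own level, in electronic energy in the gas phase, the change from B3LYP-D3(BJ)/def2-SVP to M06-2X/def2-TZVP//B3LYP-D3(BJ)/def2-SVP moves the barrier, counted from the reactant at its lowest located minimum, by 0.2 kcal/mol, which counts as about the same.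

B: And ωB97M-V/def2-TZVP, on the same saddle point and the same minima?

A: The saddle point comes out with a 59.8 kcal/mol barrier in electronic energy above the reactant at its lowest located minimum at ωB97M-V/def2-TZVP//B3LYP-D3(BJ)/def2-SVP in the gas phase. The two sides come out with a 27.3 kcal/mol reaction energy in electronic energy between the separate, relaxed molecules of the two sides at ωB97M-V/def2-TZVP//B3LYP-D3(BJ)/def2-SVP in the gas phase. For the shift, in electronic energy in the gas phase, the change from B3LYP-D3(BJ)/def2-SVP to ωB97M-V/def2-TZVP//B3LYP-D3(BJ)/def2-SVP raises the barrier, counted from the reactant at its lowest located minimum, by 2.5 kcal/mol.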